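The case opens at the reactant end of the path, with every bond still as drawn in `[N-:3]=[N+:8]=[N:4][c:9]1ccc(-c2cccc(F)c2)c[n:5]1`. A pyridine ring carries two substituents there: an azide chain on C9, the carbon bonded to the ring nitrogen N5, and a fluorophenyl group on the ring carbon para to C9. The chain runs from C9 through N4 and N8 to the terminal N3, with a formal positive charge on N8 and a formal negative charge on N3. N5 and N3 belong to the same molecule, and the drawing shows no bond between them. The step as a whole, with the reacting atoms labelled, is `Fc1cccc(-c2cc[c:9]([N:4]=[N+:8]=[N-:3])[n:5]c2)c1>>Fc1cccc(-c2cc[c:9]3[n:4][n:8][n:3][n:5]3c2)c1`. As drawn, from left to right, this step is an azide-tetrazole ring closure.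

The drawn product, `Fc1cccc(-c2cc[c:9]3[n:4][n:8][n:3][n:5]3c2)c1`, has a five-membered ring fused to the six-membered ring, and it carries no formal charges. Reading the two sides against each other, one bond forms, N5-N3, and it closes that ring. The fluorophenyl group stays outside the change: none of its bonds is among those that alter. For what follows, the charges are IAO charges and the bond orders are of Wiberg's kind, in the IAO basis. By that measure C9-N4 and N8-N3 are among the further bonds that change their order, although in the Kekulé form N8-N3 is double on both sides, while C9-N4 becomes double and N4-N8 and C9-N5 end as single bonds.

What is open can be put as questions. How high is the barrier between the open chain and the closed ring? Where on the path does the transition state lie? Where does the new bond stand in its own change? In how many stages does the path run? And how do the two ends of the path compare in energy?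

Energies now enter, and unless something else is named, an energy here is an electronic energy at B3LYP-D3(BJ)/def2-SVP in the gas phase, and a barrier is counted from the minimum at the reactant end of the path. The atoms to watch are N3 and N5, the pair that the new bond will join. At 26% of the stretch of the path in which the bonds change the electronic energy at B3LYP-D3(BJ)/def2-SVP in the gas phase is 19.1 kcal/mol above the minimum at the reactant end of the path, with N5-N3 at 2.20 Å (bond order 0.24).

The next thing to locate is the saddle point itself. The transition state comes at 48% of the stretch of the path in which the bonds change, and judged by how far the bond changes have come, the transition state is early. The climb to it comes out as a 20.8 kcal/mol barrier in electronic energy above the minimum at the reactant end of the path at B3LYP-D3(BJ)/def2-SVP in the gas phase. Beside that figure stands a 20.2 kcal/mol barrier in electronic energy above the minimum at the reactant end of the path at ωB97M-V/def2-TZVP//B3LYP-D3(BJ)/def2-SVP in the gas phase.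

The question of the new bond comes next. N5-N3 is half changed at 60% of the stretch of the path in which the bonds change. The number of stages is the other matter to settle here. The path runs in one stage.

Attention returns to the N5-N3 distance, at a point in the closing part of the stretch. At 96% of the stretch of the path in which the bonds change the electronic energy at B3LYP-D3(BJ)/def2-SVP in the gas phase is 7.2 kcal/mol above the minimum at the reactant end of the path, with N5-N3 at 1.45 Å (bond order 1.08).

At 96% of that stretch the path is not yet at its end: the energy there lies 5.3 kcal/mol above the minimum at the product end of the path. The step carries a reaction energy of 1.9 kcal/mol in electronic energy between the minima at the two ends of the path at B3LYP-D3(BJ)/def2-SVP in the gas phase. This step's reaction energy is better taken from ωB97M-V/def2-TZVP, which on the same geometries gives -4.0 kcal/mol. In electronic energy the step is therefore downhill, not uphill.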